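Student: When somebody quotes the barrier of this cycloaddition, which number do they mean?

Tutor: Let us look at the molecules before any number. The dipole `[CH2:3]=[O+:5][O-:8]` has a methylene carbon C3, a central oxygen O5 with a formal positive charge, and a terminal oxygen O8 with a formal negative charge. The alkene partner `CC(=O)/[CH:1]=[CH:9]/N(C)C` carries an acetyl group on C1 and a dimethylamino group on C9. In the product `CC(=O)[C@H:1]1[O:8][O:5][CH2:3][C@@H:9]1N(C)C` there is a new bond C3-C9 and a new bond O8-C1. The ring as drawn has five members, two of them neighbouring oxygens.

The forecaster reasoned that the amino group pushes electron density through the alkene toward the acetyl-bearing carbon. It reasoned that such a polarised alkene would meet the dipole with a small frontier orbital gap. It expected the conjugation of the alkene partner to be only partly given up at the top of the climb, so the barrier should be small. For the reaction energy, the forecaster argued that two pi bonds would be traded for two sigma bonds, and it expected the lost conjugation and the oxygen-oxygen single bond in the ring to take something back.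

Now a convention is needed: energies are given in electronic energy at ωB97M-V/def2-TZVP//B3LYP-D3(BJ)/def2-SVP in the gas phase, unless something else is named, and a barrier is counted from the separated molecules. In that convention the calculation finds a 0.5 kcal/mol barrier in electronic energy above the separated molecules at ωB97M-V/def2-TZVP//B3LYP-D3(BJ)/def2-SVP in the gas phase. On this quantity, the blind forecast of 5.0 kcal/mol for the barrier in electronic energy above the separated molecules at ωB97M-V/def2-TZVP//B3LYP-D3(BJ)/def2-SVP in the gas phase came out 4.5 kcal/mol too high. The product side comes out with a -58.9 kcal/mol reaction energy in electronic energy between the separate, relaxed molecules of the two sides at ωB97M-V/def2-TZVP//B3LYP-D3(BJ)/def2-SVP in the gas phase. The blind forecast of -52.0 kcal/mol for the reaction energy in electronic energy between the separate, relaxed molecules of the two sides at ωB97M-V/def2-TZVP//B3LYP-D3(BJ)/def2-SVP in the gas phase came out 6.9 kcal/mol too high.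

The same saddle point can be quoted in other kinds of energy. As a start, going from electronic energy to electronic energy with zero-point energy at B3LYP-D3(BJ)/def2-SVP in the gas phase raises the barrier, counted from the separated molecules, by 1.7 kcal/mol. Next, going from electronic energy to enthalpy at B3LYP-D3(BJ)/def2-SVP in the gas phase moves the barrier, counted from the separated molecules, by 0.8 kcal/mol, which counts as about the same. The free energy is another matter: going from electronic energy to free energy (harmonic, 1 atm) at B3LYP-D3(BJ)/def2-SVP in the gas phase raises the barrier, counted from the separated molecules, by 14.3 kcal/mol. With the low modes treated after Grimme, the computed value is a 15.1 kcal/mol barrier in free energy (low modes after Grimme, 1 atm) above the separated molecules at ωB97M-V/def2-TZVP//B3LYP-D3(BJ)/def2-SVP in the gas phase. A free energy also needs a standard state, which fixes the pressure or the concentration at which every species is counted. At the other standard state one obtains a 13.2 kcal/mol barrier in free energy (low modes after Grimme, 1 M) above the separated molecules at ωB97M-V/def2-TZVP//B3LYP-D3(BJ)/def2-SVP in the gas phase.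

Last comes the level of theory, with the structures left untouched: on the geometries optimised at B3LYP-D3(BJ)/def2-SVP, the saddle point's and those of the minima on both sides, the barrier in electronic energy above the separated molecules in the gas phase comes to -4.1 kcal/mol at B3LYP-D3(BJ)/def2-SVP, -0.9 kcal/mol at M06-2X/6-311+G(d,p), 1.4 kcal/mol at ωB97X-D/6-311+G(d,p) and 0.5 kcal/mol at ωB97M-V/def2-TZVP. Against the level of the geometries, set against B3LYP-D3(BJ)/def2-SVP, M06-2X/6-311+G(d,p)//B3LYP-D3(BJ)/def2-SVP raises the barrier, counted from the separated molecules, by 3.2 kcal/mol, both in electronic energy in the gas phase. Likewise, set against B3LYP-D3(BJ)/def2-SVP, ωB97X-D/6-311+G(d,p)//B3LYP-D3(BJ)/def2-SVP raises the barrier, counted from the separated molecules, by 5.5 kcal/mol, both in electronic energy in the gas phase.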